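I start with the two molecules as drawn. The first is `C/[CH:7]=[CH:8]\[CH:5]=[O:1]`. C7 carries a methyl group and is double-bonded to C8. C8 is attached to C5, the aldehyde carbon, and C5 is double-bonded to O1. The second molecule is `C=[CH:9]O`. C9 carries a hydroxyl group, a terminal methylene group through a double bond, and the hydrogen H9.

Now the product, `C=[C:9](O)[CH:7](C)/[CH:8]=[CH:5]\[OH:1]`. C9 is joined to C7, so C7-C9 forms. H9 has left C9 and sits on O1, so C9-H9 breaks and O1-H9 forms. Two bonds form and one breaks. The chain between adjusts as well. C7-C8 drops to a single bond. C5-C8 rises to a double bond. C5-O1 drops to a single bond. The methylene double bond on C9 and the hydroxyl group stay as they were.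

I count the reacting atoms at the saddle point: C9, H9, O1, C5, C8, C7. They form a ring of six atoms there.

The saddle point and the minima on both sides were optimised at B3LYP-D3(BJ)/def2-SVP. Every other level is a single point on those structures. How high is the barrier? By how much does the number differ when I go to each of the other levels?

I fix the convention: what follows is electronic energy at B3LYP-D3(BJ)/def2-SVP in the gas phase wherever nothing else is named, with each barrier counted from the separated molecules.

The shifts come before the barriers. I begin with the level that keeps the basis set. In the calculation, set against B3LYP-D3(BJ)/def2-SVP, B3LYP/def2-SVP//B3LYP-D3(BJ)/def2-SVP raises the barrier, counted from the separated molecules, by 6.7 kcal/mol, both in electronic energy in the gas phase. I go on to the next name, and set against B3LYP-D3(BJ)/def2-SVP, M06-2X/def2-TZVP//B3LYP-D3(BJ)/def2-SVP raises the barrier, counted from the separated molecules, by 5.2 kcal/mol, both in electronic energy in the gas phase. For the remaining level, set against B3LYP-D3(BJ)/def2-SVP, ωB97M-V/def2-TZVP//B3LYP-D3(BJ)/def2-SVP raises the barrier, counted from the separated molecules, by 6.1 kcal/mol, both in electronic energy in the gas phase.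

Now the barriers themselves, in the same order. At the geometry's own level the computed result is a barrier in electronic energy above the separated molecules at B3LYP-D3(BJ)/def2-SVP in the gas phase that comes to 36.8 kcal/mol. The single point on these structures yields a barrier in electronic energy above the separated molecules at B3LYP/def2-SVP//B3LYP-D3(BJ)/def2-SVP in the gas phase that comes to 43.5 kcal/mol. Next I note a barrier in electronic energy above the separated molecules at M06-2X/def2-TZVP//B3LYP-D3(BJ)/def2-SVP in the gas phase that comes to 42.0 kcal/mol. The list closes with a barrier in electronic energy above the separated molecules at ωB97M-V/def2-TZVP//B3LYP-D3(BJ)/def2-SVP in the gas phase that comes to 42.8 kcal/mol.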